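Let us put the two partners on the board, `C/[N+:7]([O-:1])=[CH:5]/c1ccccc1Cl` and `FC(F)(F)[C:8]#[CH:3]`, and read what sits on the atoms that matter. In the one partner, N7 carries a methyl group and O1, and it is doubly bonded to C5. N7 has the formal positive charge and O1 the formal negative one. C5 carries one hydrogen and a phenyl ring with a chlorine on the ring carbon next to the point of attachment. In the other partner, C8 and C3 share a triple bond. C8 carries the trifluoromethyl group, and C3 is the end carbon with its one hydrogen.

Now the product, `C[N:7]1[O:1][CH:3]=[C:8](C(F)(F)F)[C@H:5]1c1ccccc1Cl`. It is drawn with a five-membered ring. Going round it, we meet N7, O1, C3, C8 and C5. Two bonds form, C5-C8 and O1-C3. C5-N7 drops to a single bond. C8-C3 is drawn as a triple bond on the one side and a double bond on the other. So the carbon with the trifluoromethyl group ends up bonded to the carbon with the chlorinated ring, and the end carbon ends up bonded to oxygen.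

That leaves several things open. How high is the barrier? Where along the path does the transition state lie? Do the two new bonds change together or one after the other? And how many stages does the path have?

We fix our terms here: what follows is electronic energy at B3LYP-D3(BJ)/def2-SVP in the gas phase wherever nothing else is named, with each barrier counted from the complex of the two partners. As for the bonds we watch, the bond orders are of Wiberg's kind, in the IAO basis.

We begin near the reactant end, with our eyes on the gaps between C5 and C8 and between O1 and C3. 3% into the stretch of the path in which the bonds change, the electronic energy at B3LYP-D3(BJ)/def2-SVP in the gas phase stands at 6.7 kcal/mol above the complex of the two partners; C5-C8 is 2.72 Å long (bond order 0.05), O1-C3 is 2.39 Å long (0.09).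

Next we move to the top of the climb. The transition state lies at 42% of the stretch of the path in which the bonds change, and judged by how far the bond changes have come, the transition state is early. In the calculation, the climb to this saddle point comes out as a 14.3 kcal/mol barrier in electronic energy above the complex of the two partners at B3LYP-D3(BJ)/def2-SVP in the gas phase. Beside it stands a 16.3 kcal/mol barrier in electronic energy above the complex of the two partners at ωB97M-V/def2-TZVP//B3LYP-D3(BJ)/def2-SVP in the gas phase.

Now we look at each new bond on its own. C5-C8 reaches half of its change at 58% of the stretch of the path in which the bonds change, and O1-C3 reaches half of its change at 54% of that stretch.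

And the number of stages? The path has a single stage.

We end close to the product side, looking at the same two atom pairs in the ring on the board. 97% into the stretch of the path in which the bonds change, the electronic energy at B3LYP-D3(BJ)/def2-SVP in the gas phase stands at 29.6 kcal/mol below the complex of the two partners; C5-C8 is 1.63 Å long (bond order 0.91), O1-C3 is 1.39 Å long (1.05).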